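Which bonds change in the step `C[Si:6](C)(C)[N:8](c1ccc(Cl)cc1)[CH:2]=[O:3]>>C[Si:6](C)(C)[O:3]/[CH:2]=[N:8]/c1ccc(Cl)cc1`, and what margin does this step give for a further step of its class?

Si6-O3 has to be made and Si6-N8 has to be broken. The step drawn here, read from left to right, is a 1,3-shift of a silyl group from nitrogen to oxygen.

The reactant, `C[Si:6](C)(C)[N:8]([CH:2]=[O:3])c1ccc(Cl)cc1`, is a formamide with a fully substituted nitrogen. N8 carries three groups: the trimethylsilyl group through Si6, a para-chlorophenyl ring, and the formyl group through C2. In that formyl group, C2 bears one hydrogen and O3 is a terminal oxygen with C2 as its only partner. The product, `C[Si:6](C)(C)[O:3]/[CH:2]=[N:8]/c1ccc(Cl)cc1`, is a silyl formimidate. Here O3 is a two-coordinate oxygen that links Si6 to C2, and N8 is a two-coordinate nitrogen that links C2 to the ring. On the reactant side, the fourth neighbour of Si6, beside its three methyl carbons, is N8; on the product side it is O3. Si6 passes from N8 to O3, the two ends of the three-atom chain N8-C2-O3, and C2 stands in the middle of that chain. N8-C2 rises to a double bond, and C2-O3 drops to a single bond.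

Both levels are run on one set of geometries, from B3LYP-D3(BJ)/def2-SVP; by reaction energy is meant the difference between the reactant and the product, each at its lowest located minimum; the comparison is of electronic energies in the gas phase. The reaction energy of this step is 2.1 kcal/mol at B3LYP-D3(BJ)/def2-SVP, 0.6 kcal/mol at B3LYP-D3(BJ)/def2-TZVP: a shift of -1.5 kcal/mol. For this class (198 counted steps), the same change of level shifts the reaction energy by -1.7 kcal/mol in the median, by -2.3 kcal/mol to -1.5 kcal/mol in eight of ten; this step, one of those counted, lies at the upper end of that span. For a further step of this class, take 1.7 kcal/mol off its reaction energy at B3LYP-D3(BJ)/def2-SVP to estimate the one at B3LYP-D3(BJ)/def2-TZVP, with a margin of 0.6 kcal/mol, that span's farthest reach from its median; such a margin covers the move from one level to the other and says nothing of the error left at the second. Applied to this step, the rule turns 2.1 kcal/mol into 0.4 kcal/mol (less 1.7 kcal/mol), where B3LYP-D3(BJ)/def2-TZVP gives 0.6 kcal/mol; the difference, 0.2 kcal/mol, is inside the margin.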